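`CCC/[C:8](C)=[S+:6]/[O-:5].C1CC1[C:4]#[CH:1]`

C8-C1 and O5-C4 are the two bonds to be made in `CCC/[C:8](C)=[S+:6]/[O-:5].C1CC1[C:4]#[CH:1]>>CCC[C@@:8]1(C)[S:6][O:5][C:4](C2CC2)=[CH:1]1`. As drawn, no bond breaks outright. C8-S6 drops to a single bond, and the triple bond C1-C4 drops to a double bond. The atoms C8, S6, O5, C4 and C1 close a ring of five atoms, which carries the cyclopropyl group on C4 and the methyl and propyl groups on C8.

The step drawn here, read from left to right, is a 1,3-dipolar cycloaddition of a sulfine (a thiocarbonyl oxide) to an alkyne. This sulfine has two forms, and this step starts from the one with the larger group on carbon across from the oxygen; its barrier and reaction energy count from that form alone.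

How high is the saddle point of this step? Unless something else is named, barriers are counted from the separated molecules and given in electronic energy, in the gas phase, at ωB97M-V/def2-TZVP//B3LYP-D3(BJ)/def2-SVP. The calculation places it at a barrier of 23.5 kcal/mol above the separated molecules, in electronic energy at ωB97M-V/def2-TZVP//B3LYP-D3(BJ)/def2-SVP in the gas phase.

Does that figure stay put when the kind of energy changes? The next entry is a barrier of 24.2 kcal/mol above the separated molecules, in electronic energy with zero-point energy at ωB97M-V/def2-TZVP//B3LYP-D3(BJ)/def2-SVP in the gas phase. For the thermal correction to the heat content, the step has a barrier of 23.8 kcal/mol above the separated molecules, in enthalpy at ωB97M-V/def2-TZVP//B3LYP-D3(BJ)/def2-SVP in the gas phase.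

What happens at the free energy? Here the molecules face a barrier of 36.9 kcal/mol above the separated molecules, in free energy (harmonic, 1 atm) at ωB97M-V/def2-TZVP//B3LYP-D3(BJ)/def2-SVP in the gas phase. Seen as a shift at the level of the geometries, going from electronic energy to free energy (harmonic, 1 atm) at B3LYP-D3(BJ)/def2-SVP in the gas phase raises the barrier, counted from the separated molecules, by 13.4 kcal/mol. A second treatment of the low modes brings a barrier of 37.7 kcal/mol above the separated molecules, in free energy (low modes after Grimme, 1 atm) at ωB97M-V/def2-TZVP//B3LYP-D3(BJ)/def2-SVP in the gas phase.

One choice remains within this kind of energy. For dissolved molecules, the standard state is the fixed reference concentration at which the free energy of each species is counted, whereas a gas is counted at a fixed reference pressure. With that change, the step shows a barrier of 35.0 kcal/mol above the separated molecules, in free energy (harmonic, 1 M) at ωB97M-V/def2-TZVP//B3LYP-D3(BJ)/def2-SVP in the gas phase. The second treatment of the low modes then brings a barrier of 35.8 kcal/mol above the separated molecules, in free energy (low modes after Grimme, 1 M) at ωB97M-V/def2-TZVP//B3LYP-D3(BJ)/def2-SVP in the gas phase.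

What does the choice of functional and basis set do on the same geometries? The barrier in electronic energy above the separated molecules in the gas phase, always with the saddle point and the minima on both sides as optimised at B3LYP-D3(BJ)/def2-SVP, comes to 14.2 kcal/mol at B3LYP-D3(BJ)/def2-SVP, 19.4 kcal/mol at M06-2X/6-311+G(d,p), 20.1 kcal/mol at PBE0-D3(BJ)/def2-TZVP, 26.3 kcal/mol at ωB97X-D/def2-TZVP and 23.5 kcal/mol at ωB97M-V/def2-TZVP. Set against the level of the geometries, in electronic energy in the gas phase, the change from B3LYP-D3(BJ)/def2-SVP to M06-2X/6-311+G(d,p)//B3LYP-D3(BJ)/def2-SVP raises the barrier, counted from the separated molecules, by 5.2 kcal/mol. A second comparison runs the same way: in electronic energy in the gas phase, the change from B3LYP-D3(BJ)/def2-SVP to PBE0-D3(BJ)/def2-TZVP//B3LYP-D3(BJ)/def2-SVP raises the barrier, counted from the separated molecules, by 5.9 kcal/mol. The third one reads as follows in the same terms: in electronic energy in the gas phase, the change from B3LYP-D3(BJ)/def2-SVP to ωB97X-D/def2-TZVP//B3LYP-D3(BJ)/def2-SVP raises the barrier, counted from the separated molecules, by 12.1 kcal/mol.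

What does a surrounding continuum do to the barrier? For the polar medium, going from the gas phase to a conductor-like polarizable continuum model of acetonitrile at B3LYP-D3(BJ)/def2-SVP, in electronic energy, raises the barrier, counted from the separated molecules, by 2.6 kcal/mol. The second model of that medium gives the same picture of the step: going from the gas phase to the SMD (solvation model based on density) continuum model of acetonitrile at B3LYP-D3(BJ)/def2-SVP, in electronic energy, raises the barrier, counted from the separated molecules, by 2.6 kcal/mol. For the other medium, going from the gas phase to a conductor-like polarizable continuum model of toluene at B3LYP-D3(BJ)/def2-SVP, in electronic energy, raises the barrier, counted from the separated molecules, by 1.5 kcal/mol. Its second model completes the set: going from the gas phase to the SMD (solvation model based on density) continuum model of toluene at B3LYP-D3(BJ)/def2-SVP, in electronic energy, raises the barrier, counted from the separated molecules, by 1.8 kcal/mol.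

Where does the step lead? The geometry level shows a reaction energy of -51.8 kcal/mol between the minima at the two ends of the path, in electronic energy at B3LYP-D3(BJ)/def2-SVP in the gas phase. The ring closes with a reaction energy of -44.1 kcal/mol between the minima at the two ends of the path, in electronic energy at ωB97M-V/def2-TZVP//B3LYP-D3(BJ)/def2-SVP in the gas phase.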